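Start with what the drawing puts around the reacting atoms: `COC(=O)CC[C:5](C)=[O+:7][BH-:3](C)C>>COC(=O)CC[C@@H:5](C)[O:7][B:3](C)C`. C5 is a carbonyl carbon, and it bears a methyl group and a chain of two methylene units that ends in a methyl ester group. O7 is double-bonded to C5 on the left and also bonded to B3, which bears two methyl groups and H3. As drawn, from left to right, this step is a hydride shift from boron to carbon in the Lewis adduct of a borane and a carbonyl compound.

What is the molecule on the left, then? It is a single species, a keto ester whose carbonyl oxygen O7 holds a dimethylboron unit, drawn with formal charges: plus on O7, minus on the four-bonded B3. And on the right? You see a neutral molecule with no formal charges. C5 now has four single bonds, to the former H3, O7, the methyl group and the chain. O7 links C5 to B3, and B3 has three bonds, two to its methyl groups and one to O7. Which bonds change? H3-C5 forms, a new bond on the product side. B3-H3 breaks, and H3 passes from boron to carbon. C5-O7 drops to a single bond. What does C5 become? With four different groups it is a stereocentre in the product, drawn as one configuration.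

Both levels are run on one set of geometries, from B3LYP-D3(BJ)/def2-SVP; each reaction energy is taken between the reactant and the product, each at its lowest located minimum; all energies are electronic energies in the gas phase. This step's reaction energy is -41.6 kcal/mol at M06-2X/def2-TZVP and -39.5 kcal/mol at ωB97M-V/def2-TZVP: a shift of +2.1 kcal/mol. In this class, with 253 steps counted, shifts run from +1.8 kcal/mol to +2.6 kcal/mol in eight cases of ten, with a median of +2.2 kcal/mol; this step is among those counted and lies inside that span. With a further step of this class in hand, add 2.2 kcal/mol to the value at M06-2X/def2-TZVP, and the result estimates that step's reaction energy at ωB97M-V/def2-TZVP, give or take 0.4 kcal/mol, that span's farthest reach from its median; what the margin covers is the shift's spread among the counted steps, not the error of either level. On this step: -41.6 kcal/mol plus 2.2 kcal/mol gives -39.4 kcal/mol; the calculation at ωB97M-V/def2-TZVP has -39.5 kcal/mol, a gap of 0.1 kcal/mol, inside the margin.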